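`CC(C)(C)C(=O)[CH:7]=[CH2:2].C[C:6](=[O:3])[O:10][OH:5]`

The alkene carbon C7 carries a ketone carbonyl with a tert-butyl group on its far side, and the other alkene carbon, C2, is a bare methylene end. On the peracid, O5 holds H5 and is joined to O10, which sits on the carbonyl carbon C6 with O3 as its carbonyl oxygen. The step as drawn is `CC(C)(C)C(=O)[CH:7]=[CH2:2].C[C:6](=[O:3])[O:10][OH:5]>>CC(C)(C)C(=O)[C@@H:7]1[CH2:2][O:5]1.C[C:6]([OH:3])=[O:10]`.

The step drawn here, read from left to right, is an epoxidation of an alkene by a peracid (the Prilezhaev reaction).

C2-O5 and C7-O5 form, O5-O10 and O5-H5 break, and H5-O3 forms. C2-C7 drops to a single bond, C6-O3 drops to a single bond, and O10-C6 rises to a double bond. The transition state is s-cis, with the oxygen of the non-reacting carbonyl group on the same side of its bond to C7 as the double bond C2-C7.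

The forecaster reasoned that the ketone would draw electron density from the double bond. It reasoned that the peracid oxygen would act as an electrophile, and that the barrier would sit above that of a plain monosubstituted alkene. The forecaster assumed that the tert-butyl group would matter little. The forecaster reasoned that a weak oxygen-oxygen bond and a carbon-carbon pi bond would be traded for two strong carbon-oxygen single bonds and a normal carboxylic acid. That exchange should make the step exothermic.

The setting, unless another is named: electronic energy, ωB97M-V/def2-TZVP//B3LYP-D3(BJ)/def2-SVP, the gas phase, with a barrier measured from the separated molecules.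

The calculation finds a 25.5 kcal/mol barrier in electronic energy above the separated molecules at ωB97M-V/def2-TZVP//B3LYP-D3(BJ)/def2-SVP in the gas phase. The blind forecast of 23.0 kcal/mol for the barrier in electronic energy above the separated molecules at ωB97M-V/def2-TZVP//B3LYP-D3(BJ)/def2-SVP in the gas phase proved 2.5 kcal/mol too low.

Now the kinds of energy, one at a time. With zero-point energy the saddle point comes to a 25.3 kcal/mol barrier in electronic energy with zero-point energy above the separated molecules at ωB97M-V/def2-TZVP//B3LYP-D3(BJ)/def2-SVP in the gas phase. Enthalpy gives a 25.2 kcal/mol barrier in enthalpy above the separated molecules at ωB97M-V/def2-TZVP//B3LYP-D3(BJ)/def2-SVP in the gas phase. For free energy the step has a 36.8 kcal/mol barrier in free energy (harmonic, 1 atm) above the separated molecules at ωB97M-V/def2-TZVP//B3LYP-D3(BJ)/def2-SVP in the gas phase. Seen from the geometry's own level, the barrier, counted from the separated molecules, rises by 11.3 kcal/mol when free energy (harmonic, 1 atm) takes the place of electronic energy at B3LYP-D3(BJ)/def2-SVP in the gas phase.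

The next treatment places each vibration's entropy between that of a harmonic oscillator and that of a free rotor, the softer vibrations lying closer to the rotor, while all else stays harmonic. That treatment brings a 38.2 kcal/mol barrier in free energy (low modes after Grimme, 1 atm) above the separated molecules at ωB97M-V/def2-TZVP//B3LYP-D3(BJ)/def2-SVP in the gas phase. The standard state is the remaining choice. The harmonic treatment then gives a 34.9 kcal/mol barrier in free energy (harmonic, 1 M) above the separated molecules at ωB97M-V/def2-TZVP//B3LYP-D3(BJ)/def2-SVP in the gas phase. The low-mode treatment gives a 36.3 kcal/mol barrier in free energy (low modes after Grimme, 1 M) above the separated molecules at ωB97M-V/def2-TZVP//B3LYP-D3(BJ)/def2-SVP in the gas phase.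

Next comes the level of theory: one set of structures, the saddle point and the minima on both sides as optimised at B3LYP-D3(BJ)/def2-SVP, gives a barrier in electronic energy above the separated molecules in the gas phase of 13.4 kcal/mol at B3LYP-D3(BJ)/def2-SVP, 12.2 kcal/mol at B3LYP-D3(BJ)/6-31G(d), 27.6 kcal/mol at M06-2X/6-311+G(d,p), 29.6 kcal/mol at M06-2X/def2-TZVP and 25.5 kcal/mol at ωB97M-V/def2-TZVP. With B3LYP-D3(BJ)/def2-SVP as the reference, B3LYP-D3(BJ)/6-31G(d)//B3LYP-D3(BJ)/def2-SVP gives a barrier, counted from the separated molecules, that is 1.2 kcal/mol lower, in electronic energy in the gas phase. The remaining two levels share one functional. With B3LYP-D3(BJ)/def2-SVP as the reference, M06-2X/6-311+G(d,p)//B3LYP-D3(BJ)/def2-SVP gives a barrier, counted from the separated molecules, that is 14.2 kcal/mol higher, in electronic energy in the gas phase. With B3LYP-D3(BJ)/def2-SVP as the reference, M06-2X/def2-TZVP//B3LYP-D3(BJ)/def2-SVP gives a barrier, counted from the separated molecules, that is 16.2 kcal/mol higher, in electronic energy in the gas phase.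

What remains is where the step leads. The step has a reaction energy of -46.9 kcal/mol in electronic energy between the separate, relaxed molecules of the two sides at ωB97M-V/def2-TZVP//B3LYP-D3(BJ)/def2-SVP in the gas phase. The blind forecast of -50.0 kcal/mol for the reaction energy in electronic energy between the separate, relaxed molecules of the two sides at ωB97M-V/def2-TZVP//B3LYP-D3(BJ)/def2-SVP in the gas phase proved 3.1 kcal/mol too low. The path has a reaction energy of -52.6 kcal/mol in electronic energy between the minima at the two ends of the path at ωB97M-V/def2-TZVP//B3LYP-D3(BJ)/def2-SVP in the gas phase. It also has a reaction energy of -52.6 kcal/mol in electronic energy between the minima at the two ends of the path at B3LYP-D3(BJ)/def2-SVP in the gas phase.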